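Student: How does the silyl group travel from one end of this chain to the other?

Tutor: Where does the silicon stand between its two carbons at the transition state? Begin with the step as drawn: `F[Si:9](F)(F)[CH2:3]/[CH:7]=[CH:8]/c1ccccc1>>F[Si:9](F)(F)[C@H:8](c1ccccc1)[CH:7]=[CH2:3]`.

As drawn, from left to right, this step is a 1,3-silyl shift of an allylsilane.

Read the left side. Si9 carries three fluorines and sits on the methylene carbon C3. C3 is joined to C7, C7 is double-bonded to C8, and C8 bears the phenyl ring and one hydrogen. On the right side, Si9 sits on C8, which keeps its phenyl ring, and C3 is the terminal carbon of a vinyl group. So Si9-C8 forms and Si9-C3 breaks. In the same step, C3-C7 rises to a double bond and C7-C8 drops to a single bond. That leaves several open questions. How stretched are the two bonds at silicon? Which has moved further? What happens to the charges on the end carbons? How high is the climb?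

Take the lengths. The path starts from Si9-C3 at 1.85 Å at the reactant end of the path and ends with Si9-C8 at 1.86 Å at the product end of the path. Between those ends, the optimised structure has 2.18 Å for Si9-C8 and 2.22 Å for Si9-C3 at the transition state.

Lengths alone leave the progress of each bond open, and for that, by bond order is meant the Wiberg bond order in the IAO basis, by charge the IAO charge, at B3LYP-D3(BJ)/def2-SVP. The same structure carries Si9-C8 with a bond order of 0.33 at the transition state and Si9-C3 with a bond order of 0.31. Along the carbon chain, the calculation finds C3-C7 with a bond order of 1.31 and C7-C8 with a bond order of 1.23.

Now compare the progress of the two bonds at silicon. Si9-C8 has covered 40% of the way to its product bond order, and Si9-C3 has covered 65% of the way to its product bond order. Si9-C3 is further along than Si9-C8 at the transition state. On average the two forming and breaking bonds stand at 52% of their change in bond order at the transition state, and the transition state is central. Is there an intermediate on the way? The path runs in one stage.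

What do the end carbons do meanwhile? They start as C3 with a charge of -0.58 e at the reactant end of the path and C8 with a charge of -0.14 e. Next come C3 with a charge of -0.45 e at the transition state and C8 with a charge of -0.30 e.

Now the energy. Energies are given in electronic energy at ωB97M-V/def2-TZVP//B3LYP-D3(BJ)/def2-SVP in the gas phase, unless something else is named, and a barrier is counted from the reactant at its lowest located minimum. For this shift, the calculation gives a barrier of 47.5 kcal/mol in electronic energy above the reactant at its lowest located minimum at ωB97M-V/def2-TZVP//B3LYP-D3(BJ)/def2-SVP in the gas phase. And where does the step end? It ends with a reaction energy of 5.3 kcal/mol in electronic energy between the separate, relaxed molecules of the two sides at ωB97M-V/def2-TZVP//B3LYP-D3(BJ)/def2-SVP in the gas phase.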